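The drawing `C[CH2:1][C@H:9](O)[C:8](=O)O>>C/[CH:1]=[CH:9]\O.O=[CH:8]O` puts a hydroxyl group and one hydrogen on C9, makes its neighbour C8 the carbon of a carboxylic acid group, and makes its other neighbour C1 a methylene carbon that carries a methyl group.

A carbon-hydrogen bond forms, a carbon-carbon bond breaks, a carbon-hydrogen bond breaks and a carbon-carbon single bond becomes a double bond: this step and the other members of its class, steps that start from one molecule, taken from two public data sets and computed anew, share this pattern of bonds. Membership goes by the changing bonds and by which of them share an atom, not by what else the molecule bears; the largest member has 10 non-hydrogen atoms.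

The reactant `C[CH2:1][C@H:9](O)[C:8](=O)O` is a hydroxy acid with an unbranched chain of four carbons, running from the methyl carbon through C1 and C9 to C8. C9 is its one stereocentre, and the drawing fixes the configuration there. H1 is one of the two hydrogens on C1, and C9 is the only carbon attached to C8. One molecule goes in and two come out. The C9-C8 bond breaks, which parts the acid carbon from the rest of the chain. The C1-H1 bond breaks in the same step, and the C8-H1 bond forms. At the saddle point the reacting atoms C1, H1, C8 and C9 form a ring of four atoms. C8 leaves as formic acid, `O=CO`, with H1 in the place that C9 held. The other product is the enol `C/[CH:1]=[CH:9]\O`: C9-C1 rises to a double bond, C1 bears the methyl group, C9 bears the hydroxyl group, the two groups are drawn on the same side, and C9 is a stereocentre no longer.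

Electronic energies in the gas phase, barriers from the minimum at the reactant end of the path; both levels on geometries from B3LYP-D3(BJ)/def2-SVP. From B3LYP/def2-SVP to B3LYP-D3(BJ)/def2-SVP this step's barrier goes from 93.0 kcal/mol to 92.7 kcal/mol: by -0.3 kcal/mol. Among the 309 steps of its class computed alike the median move is -0.2 kcal/mol; between -0.6 kcal/mol and +0.3 kcal/mol lie eight of ten: this step lies inside that span. A small median move, -0.2 kcal/mol: the allowance is what to mind; take the barrier at B3LYP/def2-SVP of a next step computed alike and add the median of its class; the barrier at B3LYP-D3(BJ)/def2-SVP should lie within 0.5 kcal/mol of that: in the class itself that held for eight of ten or more of the steps. If nothing is added, this step's barrier at B3LYP/def2-SVP is 0.3 kcal/mol off the one at B3LYP-D3(BJ)/def2-SVP; the class's median added gives a sum of 92.8 kcal/mol, 0.1 kcal/mol away: within the allowance. The 309 steps counted include this step.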